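The question is which bonds change in the step `FC(F)(F)[C:4]([CH:9]=[CH2:2])=[O:8].C1CO[CH:3]=[CH:5]C1>>FC(F)(F)[C:4]1=[CH:9][CH2:2][C@H:5]2CCCO[C@H:3]2[O:8]1`, and what two kinds of calculation on one set of geometries give for its barrier. Two bonds have to be made, C2-C5 and O8-C3. Three double bonds have to give up their second bond: C2-C9 drops to a single bond, C4-O8 drops to a single bond, and C5-C3 drops to a single bond. C9-C4 rises to a double bond. As drawn, from left to right, this step is a hetero-Diels-Alder reaction of a heterodiene with an alkene. The heterodiene `[CH2:2]=[CH:9][C:4](=[O:8])C(F)(F)F` is an open chain of four reacting atoms: O8 is doubly bonded to C4, C4 singly to C9, and C9 doubly to C2. C4 bears the trifluoromethyl group, C9 bears one hydrogen, and C2 is a methylene end with two hydrogens. The alkene `[CH:5]1=[CH:3]OCCC1` is a six-membered ring of one oxygen and five carbons. C3 bears the ring oxygen and one hydrogen; C5 bears a ring methylene and one hydrogen. The two ends of the heterodiene, O8 and C2, meet C3 and C5 respectively. The transition state is exo, and at this saddle point the reacting atoms form a ring of six atoms. In the product `FC(F)(F)[C:4]1=[CH:9][CH2:2][C@H:5]2CCCO[C@H:3]2[O:8]1`, the new six-membered ring holds O8, C4, C9, C2, C5 and C3, and it shares C3 and C5 with the original ring. C3 now bears two oxygens and one hydrogen, C5 bears C2, a ring methylene and one hydrogen, and C4 bears the trifluoromethyl group and O8.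

Barriers from the separated molecules, in electronic energy, in the gas phase, on geometries optimised at B3LYP-D3(BJ)/def2-SVP. This step's barrier is 10.8 kcal/mol at B3LYP-D3(BJ)/def2-SVP and 17.4 kcal/mol at ωB97M-V/def2-TZVP: it moves by +6.6 kcal/mol. In its class, 153 steps computed alike, the same change comes to +7.1 kcal/mol in the median and to between +6.2 kcal/mol and +8.0 kcal/mol in eight of ten: this step lies inside that span. What to allow for on a next step of this class computed alike: 0.9 kcal/mol around the barrier at B3LYP-D3(BJ)/def2-SVP with the class's median added, as in eight of ten or more of these steps. For this step the sum is 17.9 kcal/mol and the barrier at ωB97M-V/def2-TZVP 17.4 kcal/mol: 0.5 kcal/mol apart, within the allowance.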